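The forecaster's first thought was that the sulfur atom of the sulfinate should be the atom to watch. The step as drawn is `CC(=O)OC[C:2](=[CH2:6])[CH2:7][O:1][S@@:8](C)=O>>CC(=O)OC[C:2]([CH2:6][S@:8](C)(=O)=[O:1])=[CH2:7]`.

As drawn, from left to right, this step is a [2,3] rearrangement of an allyl sulfinate to an allyl sulfone.

What do the structures themselves show? In the reactant, C7 carries O1, and O1 is bonded to S8, which also bears a methyl group and a second oxygen. C2 stands between C7 and C6 and is doubly bonded to C6. Its remaining substituent is a methylene group carrying the acetate ester. In the product, S8 is bonded to C6, to a methyl group and to two oxygens. C6-S8 forms and C7-O1 breaks. C2-C7 rises to a double bond, O1-S8 rises to a double bond, and C6-C2 drops to a single bond. At the transition state the reacting atoms O1, S8, C6, C2 and C7 form a ring of five atoms.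

What barrier might one guess from this drawing? The forecaster pictured a lone pair on S8 attacking C6 as the bond from C7 to O1 loosened. The forecaster reasoned that the acetoxymethyl group on C2 should slightly discourage positive charge on the allyl fragment. It reasoned that the barrier should therefore lie a little above that of a bare allyl sulfinate.

And what look might the transition state have? The forecaster argued that the sulfone should be far more stable than the sulfinate, with a strong sulfur-oxygen double bond gained for a weak carbon-oxygen single bond. The forecaster concluded that the transition state should therefore lie early. It expected C7-O1 to be clearly stretched, since that cleavage should be the costly event. It expected C6-S8 to be still long and only partly formed, with sulfur leaning in over the alkene.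

How high is the climb? Unless something else is named, an energy here is a free energy (low modes after Grimme, 1 M) at ωB97M-V/def2-TZVP on geometries from B3LYP-D3(BJ)/def2-SVP in the gas phase, and a barrier is counted from the minimum at the reactant end of the path. In the calculation, keeping the structures of the saddle point and of the minima on both sides as B3LYP-D3(BJ)/def2-SVP gave them, the barrier in free energy (low modes after Grimme, 1 M) above the minimum at the reactant end of the path in the gas phase is 32.9 kcal/mol at B3LYP-D3(BJ)/def2-SVP, 33.3 kcal/mol at B3LYP/6-31G(d), 40.1 kcal/mol at M06-2X/6-31G(d), 33.6 kcal/mol at ωB97X-D/def2-TZVP and 34.5 kcal/mol at ωB97M-V/def2-TZVP. The blind forecast of 28.0 kcal/mol for the barrier in free energy (low modes after Grimme, 1 M) above the minimum at the reactant end of the path at ωB97M-V/def2-TZVP//B3LYP-D3(BJ)/def2-SVP in the gas phase lies 6.5 kcal/mol under the calculated value.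

Where does the path end? The sulfone closes the step with a -9.4 kcal/mol reaction energy in free energy (low modes after Grimme, 1 M) between the minima at the two ends of the path at ωB97M-V/def2-TZVP//B3LYP-D3(BJ)/def2-SVP in the gas phase.

What do the two changing bonds look like at the saddle point? The breaking bond begins with C7-O1 at 1.44 Å at the reactant end of the path. The optimised saddle point has C7-O1 at 2.06 Å at the transition state. The forecast of 2.10 Å for C7-O1 is 0.04 Å longer than the calculated value and counts as a hit.

For the forming bond, the sulfone is the place to start, with C6-S8 at 1.86 Å at the product end of the path. The saddle point has C6-S8 at 2.54 Å at the transition state. The forecast of 2.45 Å for C6-S8 is 0.09 Å shorter than the calculated value and counts as a hit.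

How far have the bonds come? Bond orders are Wiberg bond orders in the IAO basis and charges are IAO charges, at B3LYP-D3(BJ)/def2-SVP. The saddle point carries a bond order of 0.23 for C6-S8 at the transition state and a bond order of 0.36 for C7-O1. Around the ring the computed structure also has a bond order of 1.40 for C2-C7, a bond order of 1.01 for O1-S8 and a bond order of 1.47 for C6-C2. In terms of progress, C6-S8 stands at 31% of its change in bond order, and C7-O1 stands at 61% of its change in bond order. The two forming and breaking bonds have made 46% of their change in bond order on average, with a synchronicity of 0.67 at the transition state. C7-O1 is further along than C6-S8 at the transition state. Along the path the bonds change in one stage, and along the path C7-O1 changes before C6-S8. The blind forecast that the transition state would be early does not hold: this is a central transition state.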